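In `Cl[C:8]#[N+:5][N-:4]c1ccccc1.C[Se][CH:2]=[CH2:3]>>C[Se][C@@H:2]1[C:8](Cl)=[N:5][N:4](c2ccccc2)[CH2:3]1`, the bonds to be made are C8-C2 and N4-C3. As drawn, from left to right, this step is a 1,3-dipolar cycloaddition of a nitrile imine to an alkene. The nitrile imine `Cl[C:8]#[N+:5][N-:4]c1ccccc1` is a chain of three heavy atoms, C8, N5 and N4, drawn with a triple bond between C8 and N5, a formal positive charge on N5 and a formal negative charge on N4. Chlorine sits on C8 and a phenyl group on N4. Its partner `[CH2:3]=[CH:2][Se]C` is methyl vinyl selenide, an alkene whose C2 carries one hydrogen and the methylselanyl group and whose C3 is a methylene end. The product `C[Se][C@H:2]1[CH2:3][N:4](c2ccccc2)[N:5]=[C:8]1Cl` is a neutral dihydropyrazole, a five-membered ring of C2, C8, N5, N4 and C3. No bond is broken outright: C2-C3 drops to a single bond, and C8-N5, drawn triple in the nitrile imine, is drawn double in the ring. N5 and N4 carry no formal charge on this side. C3 is now a ring methylene bonded to N4, and C2 is a stereocentre, drawn as one enantiomer. A reaction energy is the difference between the separate, relaxed molecules of the two sides; the energies are electronic, in the gas phase; the geometries come from B3LYP-D3(BJ)/def2-SVP and stay the same at both levels. For this step the calculation gives a reaction energy of -72.4 kcal/mol at B3LYP-D3(BJ)/def2-SVP and of -77.0 kcal/mol at ωB97M-V/def2-TZVP: a shift of -4.6 kcal/mol. For this class (323 counted steps), the median shift is -5.1 kcal/mol, with eight of ten between -6.4 kcal/mol and -2.9 kcal/mol; this step is among those counted and lies inside that span. With a further step of this class in hand, the reaction energy at ωB97M-V/def2-TZVP is estimated as the one at B3LYP-D3(BJ)/def2-SVP less 5.1 kcal/mol, with a margin of 2.2 kcal/mol, as far as that span reaches from the median; such a margin covers the move from one level to the other and says nothing of the error left at the second. This step by the rule: -72.4 kcal/mol less 5.1 kcal/mol comes to -77.5 kcal/mol; the calculation at ωB97M-V/def2-TZVP has -77.0 kcal/mol; the difference, 0.5 kcal/mol, is inside the margin.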